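`C=C[C:5]1([NH2:7])[CH2:3][CH:2]1O`

Both reactants are cyclopropanes built from C2, C3 and C5. C2 carries a hydroxyl group, C3 is a plain methylene, and C5 carries the amino nitrogen N7 plus one further group. That further group is the only thing changed: a vinyl group in `C=C[C:5]1([NH2:7])[CH2:3][CH:2]1O`, a cyano group in `N#C[C:5]1([NH2:7])[CH2:3][CH:2]1O`. It sits directly on a reacting atom. In the reactant N7 is bonded to C5; in the product it is bonded to C2. Between the two pictures C2-N7 forms, C2-C3 breaks, C5-N7 breaks, and C5-C3 rises to a double bond. The vinyl product is `C=CC(=C)C(N)O`, the cyano product `C=C(C#N)C(N)O`. The four reacting atoms make a ring of four at the saddle point.

The forecaster reasoned that C5 would be short of electrons at the saddle point, with its bond to nitrogen stretched and the new double bond only partly there. It thought that a vinyl group would stabilise such a carbon through its own double bond. A cyano group was expected to pull density from that same carbon and so to penalise the transition state. The vinyl member should then have the lower barrier.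

Now the energies are needed, with one convention for them: unless something else is named, an energy here is an electronic energy at B3LYP-D3/TZVP in the gas phase, and a barrier is counted from the reactant as the data set optimised it on its own. The energies are the RGD1 data set's own, at B3LYP-D3/TZVP; the set assigned each saddle point to its reaction with a trained classifier and reports no path followed from any of them at a DFT level; bond orders and charges are ours, at B3LYP-D3(BJ)/def2-SVP on the data set's geometries. On the two barriers, the calculation gives this result: the barrier in electronic energy at B3LYP-D3/TZVP in the gas phase (above the reactant as the data set optimised it on its own) of the cyano member and that of the vinyl member lie 0.0 kcal/mol apart, which counts as about the same. On the choice between the members: the blind forecast that the vinyl member would have the lower barrier does not hold: the barrier in electronic energy at B3LYP-D3/TZVP in the gas phase (above the reactant as the data set optimised it on its own) for the vinyl member, 65.4 kcal/mol, and that for the cyano member, 65.4 kcal/mol, are about the same.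

The varied group stands on C5, and the charge there is the next thing to ask about. A word on terms: by bond order is meant the Wiberg bond order in the IAO basis, by charge the IAO charge, at B3LYP-D3(BJ)/def2-SVP on the data set's geometries. The calculation gives C5 with a charge of 0.09 e at the transition state of the vinyl member and C3 with a charge of -0.53 e. It also gives C5 with a charge of 0.07 e at the transition state of the cyano member and C3 with a charge of -0.51 e.

Next the bond from C5 to nitrogen, set against the ring bond. For the vinyl case, at the transition state of the vinyl member, C2-C3 is further along than C5-N7, and at the transition state of the vinyl member, C2-N7 is less advanced than C2-C3. For the cyano case, at the transition state of the cyano member, C5-N7 is less advanced than C2-C3, and at the transition state of the cyano member, C2-C3 is further along than C2-N7. As to where the saddle point lies between the two sides, the transition state is central in both members. For the remaining distances and charges the calculation finds that the two members are about the same in the C2-N7 distance, the C2-C3 distance, the C5-N7 distance, the charge on C2 and the charge on N7, all at the transition state. On the energy of the whole step, the reaction energy in electronic energy at B3LYP-D3/TZVP in the gas phase (between the molecules of the two sides, each as the data set optimised it on its own) for the vinyl member, -16.4 kcal/mol, and that for the cyano member, -15.9 kcal/mol, are about the same.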